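The same two molecules stand at the start of both paths: the nitrile oxide `CC#[N+][O-]` and the cyclopentenyl acetate `CC(=O)OC1=CCCC1`. With the reacting atoms labelled, they are `C[C:6]#[N+:9][O-:4]` and `CC(=O)O[C:7]1=[CH:8]CCC1`. The nitrile oxide offers two ends, carbon C6, which carries the methyl group, and oxygen O4, with N9 between them. The ring alkene offers two carbons, C7, which carries the acetoxy group, and C8, which carries a hydrogen. Each end of the nitrile oxide must find one alkene carbon, and there are exactly two ways to pair them.

On the acetoxy-bearing carbon at oxygen path, O4 bonds to C7 and C6 bonds to C8: `C[C:6]#[N+:9][O-:4].CC(=O)O[C:7]1=[CH:8]CCC1>>CC(=O)O[C@@:7]12CCC[C@@H:8]1[C:6](C)=[N:9][O:4]2`. C7 ends up with two oxygens, O4 and the ester oxygen of the acetoxy group. On the acetoxy-bearing carbon at carbon path, C6 bonds to C7 and O4 bonds to C8: `C[C:6]#[N+:9][O-:4].CC(=O)O[C:7]1=[CH:8]CCC1>>CC(=O)O[C@@:7]12CCC[C@@H:8]1[O:4][N:9]=[C:6]2C`. Here C7 ends up bonded to C6 and keeps one oxygen, that of the acetoxy group, while C8 carries O4.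

Two bonds form on each path, and the paths differ in which atoms these bonds join. The remaining changes are shared. C7-C8 drops to a single bond and C6-N9 drops to a double bond. Each product holds a new five-membered ring of O4, N9, C6 and the two former alkene carbons, fused to the carbocycle along C7-C8. The acetoxy group and the three methylene carbons of the ring take no part in the bond changes.

Bonds in the making can be followed by their lengths and by their bond orders; the bond orders are of Wiberg's kind, in the IAO basis, at B3LYP-D3(BJ)/def2-SVP. That leaves three things open. How long are the two forming bonds at each transition state, and how far has each come? How high does each transition state stand? Which pairing comes out with the lower barrier?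

Start with the pairing of O4 with C7. In its transition state the reacting atoms form a ring of five atoms. The optimised structure has C6-C8 at 2.19 Å and O4-C7 at 2.41 Å at the transition state of the acetoxy-bearing carbon at oxygen path. How far have these two bonds come? C6-C8 stands at 29% of its change in bond order, and O4-C7 stands at 18% of its change in bond order.

Now the other pairing, with C6 on C7 and O4 on C8. Again the reacting atoms form a ring of five atoms at the transition state. The computed structure shows C6-C7 at 2.22 Å and O4-C8 at 2.33 Å at the transition state of the acetoxy-bearing carbon at carbon path. As for the bond orders, C6-C7 stands at 29% of its change in bond order, and O4-C8 stands at 24% of its change in bond order. Where on each path does the transition state stand? The transition state is early in both paths.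

With the geometries in hand, energies come next. The level is ωB97M-V/def2-TZVP//B3LYP-D3(BJ)/def2-SVP in the gas phase and the energies are given in electronic energy, unless something else is named; a barrier is counted from the separated molecules. How high are the two barriers? From the acetoxy-bearing carbon at oxygen path to the acetoxy-bearing carbon at carbon path the barrier in electronic energy above the separated molecules at ωB97M-V/def2-TZVP//B3LYP-D3(BJ)/def2-SVP in the gas phase goes up by 3.9 kcal/mol, from 10.9 kcal/mol to 14.8 kcal/mol. Back to the fork: the acetoxy-bearing carbon at oxygen path is favoured over the acetoxy-bearing carbon at carbon path, of the paths computed.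

The two products are isomers, with the same atoms joined differently, and their energies can be set side by side. What do they come to, counted from the same starting molecules? The reaction energy in electronic energy between the separate, relaxed molecules of the two sides at ωB97M-V/def2-TZVP//B3LYP-D3(BJ)/def2-SVP in the gas phase on the acetoxy-bearing carbon at carbon path, -52.8 kcal/mol, is higher than that on the acetoxy-bearing carbon at oxygen path, -58.2 kcal/mol.

A further pair of barriers remains. What are they on the two paths? The barrier in electronic energy above the separated molecules at B3LYP-D3(BJ)/def2-SVP in the gas phase on the acetoxy-bearing carbon at oxygen path, 6.4 kcal/mol, is lower than that on the acetoxy-bearing carbon at carbon path, 11.1 kcal/mol.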